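What does "the barrier" mean for a single step, when one saddle point can be quoted as several correct numbers?

In `CC[C:5]#[N+:8][O-:7]` an ethyl group sits on C5, C5 is triple-bonded to N8, and N8 carries O7, with a formal positive charge on N8 and a formal negative charge on O7. In `CC(=O)[C:4]#[CH:3]` an acetyl group sits on C4, and C3, at the end of the triple bond, carries one hydrogen. Two bonds form, C5-C4 and O7-C3, and they lead to `CC[c:5]1[n:8][o:7][cH:3][c:4]1C(C)=O`, whose ring holds five atoms. The ethyl group stays on C5 and the acetyl group stays on C4.

The step drawn here, read from left to right, is a 1,3-dipolar cycloaddition of a nitrile oxide to an alkyne.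

How high does the saddle point stand above the two molecules? How far does that number move with the kind of energy, and how far with the level of theory?

Unless something else is named, barriers are counted from the separated molecules and given in electronic energy, in the gas phase, at ωB97M-V/def2-TZVP//B3LYP-D3(BJ)/def2-SVP. On this footing the step has a barrier of 10.0 kcal/mol above the separated molecules, in electronic energy at ωB97M-V/def2-TZVP//B3LYP-D3(BJ)/def2-SVP in the gas phase.

The kind of energy is the first thing to vary. With zero-point energy, the calculation arrives at a barrier of 10.8 kcal/mol above the separated molecules, in electronic energy with zero-point energy at ωB97M-V/def2-TZVP//B3LYP-D3(BJ)/def2-SVP in the gas phase.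

The enthalpy of activation is the difference in enthalpy between the saddle point and the separated molecules. For this step it appears as a barrier of 10.4 kcal/mol above the separated molecules, in enthalpy at ωB97M-V/def2-TZVP//B3LYP-D3(BJ)/def2-SVP in the gas phase. Seen as a shift, the barrier, counted from the separated molecules, moves by 0.4 kcal/mol when enthalpy takes the place of electronic energy at B3LYP-D3(BJ)/def2-SVP in the gas phase: the two values count as about the same.

Free energy brings two further choices, the treatment of low modes and the standard state. The harmonic treatment comes first, with a barrier of 23.0 kcal/mol above the separated molecules, in free energy (harmonic, 1 atm) at ωB97M-V/def2-TZVP//B3LYP-D3(BJ)/def2-SVP in the gas phase. As a shift, the barrier, counted from the separated molecules, rises by 13.0 kcal/mol when free energy (harmonic, 1 atm) takes the place of electronic energy at B3LYP-D3(BJ)/def2-SVP in the gas phase. The low modes after Grimme give a barrier of 23.8 kcal/mol above the separated molecules, in free energy (low modes after Grimme, 1 atm) at ωB97M-V/def2-TZVP//B3LYP-D3(BJ)/def2-SVP in the gas phase.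

The standard state is the last choice on this line. The harmonic treatment then gives a barrier of 21.1 kcal/mol above the separated molecules, in free energy (harmonic, 1 M) at ωB97M-V/def2-TZVP//B3LYP-D3(BJ)/def2-SVP in the gas phase. The low modes after Grimme, at that same standard state, give a barrier of 21.9 kcal/mol above the separated molecules, in free energy (low modes after Grimme, 1 M) at ωB97M-V/def2-TZVP//B3LYP-D3(BJ)/def2-SVP in the gas phase.

Now the geometries stay and the level of theory changes. One set of structures, the saddle point and the minima on both sides as optimised at B3LYP-D3(BJ)/def2-SVP, gives a barrier in electronic energy above the separated molecules in the gas phase of 5.9 kcal/mol at B3LYP-D3(BJ)/def2-SVP, 5.9 kcal/mol at PBE0-D3(BJ)/def2-SVP, 9.6 kcal/mol at ωB97X-D/def2-SVP and 10.0 kcal/mol at ωB97M-V/def2-TZVP. Pair by pair, from B3LYP-D3(BJ)/def2-SVP to PBE0-D3(BJ)/def2-SVP//B3LYP-D3(BJ)/def2-SVP the barrier, counted from the separated molecules, moves by 0.0 kcal/mol: the two values count as about the same; both barriers are in electronic energy in the gas phase. In the second pair, with B3LYP-D3(BJ)/def2-SVP as the reference, ωB97X-D/def2-SVP//B3LYP-D3(BJ)/def2-SVP gives a barrier, counted from the separated molecules, that is 3.7 kcal/mol higher, in electronic energy in the gas phase.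

Where does the step lead? The step has a reaction energy that comes to -76.9 kcal/mol between the minima at the two ends of the path, in electronic energy at B3LYP-D3(BJ)/def2-SVP in the gas phase. The step shows a reaction energy that comes to -81.4 kcal/mol between the minima at the two ends of the path, in electronic energy at ωB97M-V/def2-TZVP//B3LYP-D3(BJ)/def2-SVP in the gas phase.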